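`O=CC/[C:7]([CH2:6]C=O)=[O+:1]/[O-:3]`

H6-O3 has to be made and H6-C6 has to be broken in `O=CC/[C:7]([CH2:6]C=O)=[O+:1]/[O-:3]>>O=CC/[C:7](=[CH:6]\C=O)[O:1][OH:3]`. As drawn, from left to right, this step is a 1,4-shift of a hydrogen from the syn alkyl group of a carbonyl oxide to its end oxygen. What are you looking at on the left? The reactant `O=CC[C:7]([CH2:6]C=O)=[O+:1][O-:3]` is a carbonyl oxide: C7 is doubly bonded to O1, O1 carries a formal positive charge, and O3, singly bonded to O1, carries a formal negative charge. What else does C7 bear? It bears two arms, each a methylene group joined to an aldehyde group. The methylene carbon of one arm is C6, and H6 is one of its two hydrogens. What is new in the product `O=C/[CH:6]=[C:7](\CC=O)[O:1][OH:3]`? The formal charges are gone, C6-C7 rises to a double bond, C7-O1 drops to a single bond, and C7 now bears a hydroperoxide group with the former H6 on O3, while C6 bears one hydrogen beside its aldehyde group. The two barriers told here count from the reactant at its lowest located minimum; in this class one molecule passes through the saddle point; all at B3LYP-D3(BJ)/def2-SVP, geometries and harmonic frequencies too, as an ideal gas at 298.15 K and 1 atm. From electronic to Gibbs free energy a barrier adds three changes: zero-point energy, thermal enthalpy, and entropy times minus the temperature. This step's barrier: 9.9 kcal/mol in electronic energy, 7.6 kcal/mol in free energy; the correction is -2.3 kcal/mol. 52 of this class's steps give a median correction of -2.5 kcal/mol; their middle four fifths span -3.5 kcal/mol to -2.1 kcal/mol; the step told here lies inside that range. Taking 2.5 kcal/mol off the electronic barrier of each of these steps gave the one in free energy to within 1.0 kcal/mol in at least four cases in five: the margin to keep. Applied here the rule yields 7.4 kcal/mol, the calculation 7.6 kcal/mol; that leaves 0.2 kcal/mol, which is inside the margin.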